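Which bonds change, and how high is the barrier, in the step `Clc1ccc([CH:7]=[N+:8]=[N-:2])cc1.C[C:4]1=[CH:5]C1>>C[C@@:4]12C[C@@H:5]1[C@@H:7](c1ccc(Cl)cc1)[N:8]=[N:2]2`?

The ring of reacting atoms in which the bonds change at the transition state has five members: C7, N8 and N2 from one reactant, C4 and C5 from the other. One reactant is the diazo compound `[N-:2]=[N+:8]=[CH:7]c1ccc(Cl)cc1`. Its carbon C7 carries one hydrogen and a para-chlorophenyl group. C7, N8 and N2 make a chain of three atoms: C7 is drawn with a double bond to N8, which has a formal positive charge, and N8 with a double bond to N2, which has a formal negative charge. The other reactant is the cyclopropene `C[C:4]1=[CH:5]C1`, a three-membered ring of C4, C5 and a methylene carbon, with the double bond between C4 and C5. C4 carries a methyl group and C5 one hydrogen.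

The two ends of the chain add across that double bond. C7-C5 forms and N2-C4 forms in the same step. C7-N8 drops to a single bond, and C5-C4 drops to a single bond. N8 and N2 are drawn with a double bond on both sides of the arrow. The methylene carbon takes part in no bond that changes, and the three-membered ring stays in place.

The product `C[C@@:4]12C[C@@H:5]1[C@@H:7](c1ccc(Cl)cc1)[N:8]=[N:2]2` has a five-membered ring of C4, C5, C7, N8 and N2, which shares C5-C4 with the three-membered ring. C4 is bonded to the methyl group, the methylene carbon, C5 and N2. C5 is bonded to its hydrogen, the methylene carbon, C4 and C7. C7 is bonded to its hydrogen, the aryl group, C5 and N8. C4, C5 and C7 are drawn as stereocentres, and no atom of the product carries a formal charge. What remains is the height of the barrier for this step.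

Each number in a solvent rests on single points at the gas-phase geometries, in electronic energy at B3LYP-D3(BJ)/def2-SVP, and is set against the gas phase; the barrier is counted from the complex of the two partners; up to 0.5 kcal/mol counts as about the same. For this step the calculation finds a barrier of 14.0 kcal/mol in the gas phase. In acetonitrile the conductor-like model raises the barrier by 0.6 kcal/mol and SMD raises it by 0.3 kcal/mol: the second counts as about the same as in the gas phase. In toluene the conductor-like model raises the barrier by 0.4 kcal/mol and SMD lowers it by 0.3 kcal/mol: both count as about the same as in the gas phase. Acetonitrile and toluene leave the barrier about where the other does, 0.2 kcal/mol apart, both in the conductor-like model. Charges are IAO charges. The labelled atoms are C7, N8 and N2 of the diazo compound and C4 and C5 of the cyclopropene; at them C7-C5 and N2-C4 form, C7-N8 and C5-C4 drop to single bonds, and N2-N8 is drawn double on both sides. At the transition state the labelled atoms bear 0.23 e less charge, signs aside, than at the reactant end of the path. Of every 100 steps computed alike whose labelled atoms bear over 0.10 e less charge, signs aside, at the transition state, acetonitrile in the conductor-like model lowers the barrier in 31, leaves it about the same in 36 and raises it in 33: this step is one of the 33 with the higher barrier; in SMD acetonitrile leaves this step's barrier about the same.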